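Picture somebody who is handed `Fc1cccc([C@@H:1]([CH2:9][CH:3]=[CH2:2])[CH:5]=[CH2:7])c1` and `Fc1cccc(/[CH:1]=[CH:5]/[CH2:7][CH2:2][CH:3]=[CH2:9])c1` and nothing else. The forecaster thought at once of a shift in which a diene folds back on itself. You can read the bookkeeping off the drawings yourself. C9-C1 breaks. C2-C7 forms. C1-C5 rises to a double bond, and so does C3-C9. C2-C3 drops to a single bond, and so does C5-C7. C1 is the carbon that carries the fluorinated ring. The reacting atoms form a ring of six atoms, and the shape on this path is the boat.

How did the reasoning go from there? The forecaster reasoned that a boat should cost more than a chair. It thought that eclipsing along the two partial bonds would push the barrier up. It also expected an unfavourable contact between the two inner alkene carbons. Against that, the forecaster argued that the aryl group on C1 should stabilise the radical character building at the breaking bond. That stabilisation, the forecaster concluded, would take something off the barrier of an unsubstituted boat. The fluorine was thought to be too remote to matter.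

And the geometry? The forecaster expected the aryl group to tilt the saddle point toward a more dissociative look, with both partial bonds stretched. It guessed that the forming bond would be a little longer than the breaking one. Both partial bonds should then be of similar length. With neither bond made nor gone, the forecaster judged that the transition state would be central.

Now to the optimised structures, geometry to begin with. Where does the breaking bond start? The reactant has C9-C1 at 1.56 Å at the reactant end of the path. At the saddle point the calculation finds C9-C1 at 2.28 Å at the transition state. For this bond, the forecast of 2.20 Å for C9-C1 is 0.08 Å shorter than the calculated value and counts as a hit. Turn next to the other end of the six-atom ring, where the optimised saddle point has C2-C7 at 2.35 Å. The forecast of 2.25 Å for C2-C7 is 0.10 Å shorter than the calculated value and counts as a hit. When the path has run out, you find C2-C7 at 1.55 Å at the product end of the path.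

What moves at the top of the path? The saddle point carries a single imaginary frequency of 430i cm-1. Look at that mode and you see that of the stretching of the two forming and breaking bonds in the imaginary mode, C2-C7 makes up 54%.

Lengths tell you where the atoms are; how much bonding is there is a separate question. A word on terms: by bond order is meant the Wiberg bond order in the IAO basis, by charge the IAO charge, at B3LYP-D3(BJ)/def2-SVP. The two partial bonds come out as C9-C1 with a bond order of 0.35 at the transition state and C2-C7 with a bond order of 0.32. The four bonds that swap their order stand between single and double: C1-C5 with a bond order of 1.39, C3-C9 with a bond order of 1.47 and C2-C3 with a bond order of 1.51, and then C5-C7 with a bond order of 1.54. How far along is each partial bond? C9-C1 has made 63% of its change in bond order, while C2-C7 has made 33% of its change in bond order. You can also ask for the middle of the two, and on average the two forming and breaking bonds stand at 48% of their change in bond order. As to where the saddle point sits on the path, the blind forecast that the transition state would be central holds: the saddle point is central.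

Does charge pile up anywhere? Take C1, the aryl-bearing carbon, which has a charge of -0.10 e on C1 at the reactant end of the path and a charge of -0.12 e on C1 at the transition state.

Only the energies are left. The convention before any of them: the level is ωB97M-V/def2-TZVP//B3LYP-D3(BJ)/def2-SVP in the gas phase and the energies are given in electronic energy, unless something else is named; a barrier is counted from the minimum at the reactant end of the path. From end to end, the computed path has a reaction energy of -4.0 kcal/mol in electronic energy between the minima at the two ends of the path at ωB97M-V/def2-TZVP//B3LYP-D3(BJ)/def2-SVP in the gas phase. How does the climb depend on the functional? Two of them will do for a look. One single-point evaluation returns a 36.4 kcal/mol barrier in electronic energy above the minimum at the reactant end of the path at PBE0-D3(BJ)/def2-TZVP//B3LYP-D3(BJ)/def2-SVP in the gas phase. Another returns a 40.7 kcal/mol barrier in electronic energy above the minimum at the reactant end of the path at M06-2X/6-311+G(d,p)//B3LYP-D3(BJ)/def2-SVP in the gas phase. The value for you to carry away from this case is a 43.2 kcal/mol barrier in electronic energy above the minimum at the reactant end of the path at ωB97M-V/def2-TZVP//B3LYP-D3(BJ)/def2-SVP in the gas phase. Set against that number, the blind forecast of 37.0 kcal/mol for the barrier in electronic energy above the minimum at the reactant end of the path at ωB97M-V/def2-TZVP//B3LYP-D3(BJ)/def2-SVP in the gas phase lies 6.2 kcal/mol under the calculated value.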